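`C1CC1[S@:2]([S:3][CH3:1])=[O:8]`

A cyclopropyl group sits on S2, and a methyl group, C1 with its three hydrogens, sits on S3. S2 also carries O8 by a double bond, and S2 and S3 are joined to each other. The reaction as drawn is `C1CC1[S@:2]([S:3][CH3:1])=[O:8]>>[CH2:1]=[S:3].C1CC1[S:2][OH:8]`.

As drawn, from left to right, this step is a syn elimination of a thiosulfinate over five centres, giving a thiocarbonyl compound and a sulfenic acid.

Which bonds change between which atoms? H1 passes from C1 to O8: H1-C1 breaks and H1-O8 forms. S3-S2 breaks as well, C1-S3 rises to a double bond, and S2-O8 drops to a single bond.

What does each product hold? The thiocarbonyl compound is C1 and S3, with a methylene end at C1 and nothing further on S3. The sulfenic acid keeps the cyclopropyl group on S2, and its O8 stands between S2 and H1.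

A solvent model enters by single points alone, on the geometries optimised in the gas phase; one level serves throughout, B3LYP-D3(BJ)/def2-SVP, and the energies are electronic; each barrier stands above the reactant at its lowest located minimum.

This step has a barrier of 20.0 kcal/mol in a conductor-like polarizable continuum model of acetonitrile and one of 19.6 kcal/mol in the SMD (solvation model based on density) continuum model of acetonitrile, and the shift is -0.4 kcal/mol.

In the class as counted, 89 steps, the shifts centre on a median of -0.5 kcal/mol, with eight of ten inside -0.7 kcal/mol to -0.3 kcal/mol; this step is one of the counted; it lies within that span.

For a further step that belongs to this class, the class's rule gives that step's barrier in the SMD model of acetonitrile as the one in the conductor-like model of acetonitrile less 0.5 kcal/mol; the margin that goes with the estimate is 0.2 kcal/mol, the farthest that the span runs from its median; such a margin leaves each model's own error aside.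

Carried out on this step, the rule gives 20.0 kcal/mol less 0.5 kcal/mol, that is 19.5 kcal/mol; the calculation in the SMD model of acetonitrile gives 19.6 kcal/mol, so that 0.1 kcal/mol lies between the two, inside the margin; with nothing taken off the gap would be 0.4 kcal/mol. A basis as small as def2-SVP describes oxidised sulfur poorly. On the same geometries the more reliable ωB97M-V/def2-TZVP puts this step's gas-phase barrier 11.3 kcal/mol higher than B3LYP-D3(BJ)/def2-SVP does.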